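`Fc1ccc([C:4]#[N+:8][O-:2])cc1.C[C:7](F)=[CH2:5]>>C[C@:7]1(F)[C:4](c2ccc(F)cc2)=[N:8][O:2][CH2:5]1`

`FC(F)(F)[C:4]#[N+:8][O-:2].C[C:7](F)=[CH2:5]>>C[C@@:7]1(F)[C:4](C(F)(F)F)=[N:8][O:2][CH2:5]1`

As drawn, from left to right, either reaction is a 1,3-dipolar cycloaddition of a nitrile oxide to an alkene.

The 4-fluorophenyl member and the trifluoromethyl member share one alkene: C7 carries a fluorine and a methyl group, and C5 is a methylene end. They also share the nitrile oxide unit, a chain of C4, N8 and O2, with a positive charge drawn on N8 and a negative charge on O2. Two bonds form, C4-C7 and O2-C5, and no bond breaks as drawn. C7-C5 drops to a single bond. C4-N8 is drawn triple in the nitrile oxide and double in the product.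

The one thing changed is the group on C4. In the 4-fluorophenyl member it is a benzene ring with a fluorine on the carbon opposite the point of attachment. In the trifluoromethyl member it is a carbon bearing three fluorines. In each member the group is bonded directly to C4, an atom of the new bond C4-C7.

Each product is a five-membered ring of three carbons, one nitrogen and one oxygen. Its ring atoms run O2, N8, C4, C7, C5, with the varied group on C4 and the fluorine and methyl group on C7.

Every barrier below is an electronic energy at B3LYP-D3(BJ)/def2-SVP; two barriers that lie 1.0 kcal/mol or less apart count as too close to call; the two barriers have the same kind of zero: the separated molecules; no structure is optimised anew in the solvent model: the geometries are the gas-phase ones.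

In the gas phase, the 4-fluorophenyl member has a barrier of 13.5 kcal/mol and the trifluoromethyl member one of 12.6 kcal/mol; the gap, 0.9 kcal/mol, is too close to call.

The barriers in a conductor-like polarizable continuum model of toluene are 14.6 kcal/mol for the 4-fluorophenyl member and 13.1 kcal/mol for the trifluoromethyl member: the two lie 1.5 kcal/mol apart, and the trifluoromethyl member has the lower barrier.

With the change of medium the 4-fluorophenyl member's barrier moves by +1.1 kcal/mol and the trifluoromethyl member's by +0.5 kcal/mol; the gap, the trifluoromethyl member's barrier less the 4-fluorophenyl member's, goes from -0.9 kcal/mol to -1.5 kcal/mol: a move of 0.6 kcal/mol.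

Taking the counted pairs of the class together, 781 pairs of 884 reactions, barriers move by 0.9 kcal/mol in the median, gaps by 0.2 kcal/mol, each taken without its sign; in eight of ten pairs the gap moves by 0.4 kcal/mol at most; of the 445 pairs whose gap is called in the gas phase, the order in the conductor-like model of toluene is the same in 420, the reverse in none and too close to call in 25; this pair is among those counted.

When a further pair of the class is taken up, the estimate of the gap in the conductor-like model of toluene is the gap in the gas phase, to within 0.4 kcal/mol in eight cases of ten; the barriers themselves move at least twice as far: 0.9 kcal/mol in the median against 0.2 kcal/mol; these numbers leave aside how near the continuum model comes to the truth.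

For this pair the gap's move is 0.6 kcal/mol: beyond the 0.4 kcal/mol that covers eight cases of ten; too close to call in the gas phase, the pair's order is called in the conductor-like model of toluene: the trifluoromethyl member has the lower barrier.

How often such an estimate holds was counted on some computed cases of the class; for further cases it may hold less often.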